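`CC[C:9]#[C:8][CH2:2][S:4][CH:7]=[CH2:6]`

An ethyl group sits on C9, one end of the carbon-carbon triple bond, and the other end, C8, carries the methylene carbon C2. C2 is bonded to the sulfur S4, and S4 is bonded to C7, whose double bond runs to the methylene end C6.

The step as drawn is `CC[C:9]#[C:8][CH2:2][S:4][CH:7]=[CH2:6]>>CC[C:9]([CH2:6][CH:7]=[S:4])=[C:8]=[CH2:2]`.

As drawn, from left to right, this step is a propargyl Claisen-type [3,3]-sigmatropic rearrangement to an allene.

S4-C2 breaks and C6-C9 forms. C7-S4 rises to a double bond and C6-C7 drops to a single bond. Along the carbon chain, C2-C8 gains double-bond character and the triple bond C8-C9 becomes a double bond, which gives the allene C9, C8, C2. The reacting atoms form a ring of six atoms at the transition state.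

How high is the step? One saddle point can be quoted in several kinds of energy and at several levels, so which number belongs to which choice?

The starting convention comes first. The level is ωB97M-V/def2-TZVP//B3LYP-D3(BJ)/def2-SVP in the gas phase, the energies are given in electronic energy and a barrier is counted from the minimum at the reactant end of the path, unless something else is named. Between the reactant and the saddle point, the calculation finds a barrier of 27.1 kcal/mol at ωB97M-V/def2-TZVP//B3LYP-D3(BJ)/def2-SVP in the gas phase, in electronic energy, above the minimum at the reactant end of the path.

What happens when the bare electronic energy gives way to other kinds of energy? With zero-point energy included, the step has a barrier of 26.6 kcal/mol at ωB97M-V/def2-TZVP//B3LYP-D3(BJ)/def2-SVP in the gas phase, in electronic energy with zero-point energy, above the minimum at the reactant end of the path. Enthalpy comes next, with a barrier of 25.8 kcal/mol at ωB97M-V/def2-TZVP//B3LYP-D3(BJ)/def2-SVP in the gas phase, in enthalpy, above the minimum at the reactant end of the path.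

The next quantity is the one that enters a rate expression: the reversible work of bringing the molecules from the start of the path to its top at fixed temperature and pressure. In the harmonic treatment, the step has a barrier of 29.8 kcal/mol at ωB97M-V/def2-TZVP//B3LYP-D3(BJ)/def2-SVP in the gas phase, in free energy (harmonic, 1 atm), above the minimum at the reactant end of the path. Treating the low modes after Grimme gives a barrier of 28.3 kcal/mol at ωB97M-V/def2-TZVP//B3LYP-D3(BJ)/def2-SVP in the gas phase, in free energy (low modes after Grimme, 1 atm), above the minimum at the reactant end of the path.

What does the standard state do? The other standard state brings a barrier of 29.8 kcal/mol at ωB97M-V/def2-TZVP//B3LYP-D3(BJ)/def2-SVP in the gas phase, in free energy (harmonic, 1 M), above the minimum at the reactant end of the path. With the low modes after Grimme, it brings a barrier of 28.3 kcal/mol at ωB97M-V/def2-TZVP//B3LYP-D3(BJ)/def2-SVP in the gas phase, in free energy (low modes after Grimme, 1 M), above the minimum at the reactant end of the path.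

How do these kinds of energy compare at the level that produced the geometries? Taking the same order, at B3LYP-D3(BJ)/def2-SVP in the gas phase, electronic energy with zero-point energy in place of electronic energy moves the barrier, counted from the minimum at the reactant end of the path, by 0.5 kcal/mol: the two values count as about the same. Next in line, at B3LYP-D3(BJ)/def2-SVP in the gas phase, enthalpy in place of electronic energy lowers the barrier, counted from the minimum at the reactant end of the path, by 1.3 kcal/mol. Then comes the free energy: at B3LYP-D3(BJ)/def2-SVP in the gas phase, free energy (harmonic, 1 atm) in place of electronic energy raises the barrier, counted from the minimum at the reactant end of the path, by 2.7 kcal/mol. Last in line, at B3LYP-D3(BJ)/def2-SVP in the gas phase, free energy (low modes after Grimme, 1 atm) in place of electronic energy raises the barrier, counted from the minimum at the reactant end of the path, by 1.2 kcal/mol.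

Now the geometries stay fixed and the method for the energy changes. What does each level give? Level after level on the same structures (the saddle point and the minima on both sides, from B3LYP-D3(BJ)/def2-SVP), the barrier in electronic energy above the minimum at the reactant end of the path in the gas phase reads 21.0 kcal/mol at B3LYP-D3(BJ)/def2-SVP, 21.8 kcal/mol at B3LYP-D3(BJ)/def2-TZVP, 22.8 kcal/mol at PBE0-D3(BJ)/def2-TZVP, 26.5 kcal/mol at ωB97X-D/def2-SVP and 27.1 kcal/mol at ωB97M-V/def2-TZVP.

How does each of these stand against the level of the geometries? Taking them in turn, set against B3LYP-D3(BJ)/def2-SVP, B3LYP-D3(BJ)/def2-TZVP//B3LYP-D3(BJ)/def2-SVP moves the barrier, counted from the minimum at the reactant end of the path, by 0.8 kcal/mol: the two values count as about the same; both barriers are in electronic energy in the gas phase. Next, set against B3LYP-D3(BJ)/def2-SVP, PBE0-D3(BJ)/def2-TZVP//B3LYP-D3(BJ)/def2-SVP raises the barrier, counted from the minimum at the reactant end of the path, by 1.8 kcal/mol; both barriers are in electronic energy in the gas phase. Finally, set against B3LYP-D3(BJ)/def2-SVP, ωB97X-D/def2-SVP//B3LYP-D3(BJ)/def2-SVP raises the barrier, counted from the minimum at the reactant end of the path, by 5.5 kcal/mol; both barriers are in electronic energy in the gas phase.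

Where does the step lead?

The path has a -4.1 kcal/mol reaction energy at ωB97M-V/def2-TZVP//B3LYP-D3(BJ)/def2-SVP in the gas phase, in electronic energy, between the minima at the two ends of the path.

The path shows a -6.7 kcal/mol reaction energy at B3LYP-D3(BJ)/def2-SVP in the gas phase, in electronic energy, between the minima at the two ends of the path.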